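Start with what you can read off the drawing: `CCC[S:4][O:5][CH2:6][C:8]#[C:2]CC>>CCC[S@@:4]([C:2](CC)=[C:8]=[CH2:6])=[O:5]`. What sits on the reacting atoms on the left? The sulfur, S4, carries a propyl group and is joined by a single bond to O5. O5 is joined to the methylene carbon C6, and C6 bears two hydrogens and the alkyne carbon C8. The alkyne runs from C8 to C2, and C2 carries an ethyl group. So you have a chain of five atoms, S4, O5, C6, C8 and C2, with the propyl group at one end and the ethyl group at the other. The step drawn here, read from left to right, is a [2,3]-sigmatropic rearrangement of a propargylic sulfenate to an allenyl sulfoxide.

Which bonds change? You can list them from the labels. C2-S4 forms, and this new bond ties the sulfur to the other end of the alkyne. C6-O5 breaks, and the methylene carbon parts from the oxygen. C8-C6 rises to a double bond. O5-S4 rises to a double bond. C2-C8 drops from a triple to a double bond. What shape do the reacting atoms take on the way? At the saddle point they form a ring of five atoms.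

And what is new on the right? The sulfur now bears the propyl group, a doubly bonded oxygen and C2, and it is drawn with a defined configuration. C2 keeps its ethyl group and stands at one end of the allene, whose other end is the methylene carbon C6.

The geometries come from B3LYP-D3(BJ)/def2-SVP; the barriers, electronic energies in the gas phase, count from the reactant at its lowest located minimum. -5.9 kcal/mol: by so much this step's barrier moves from B3LYP-D3(BJ)/def2-SVP, 23.0 kcal/mol, to B3LYP-D3(BJ)/def2-TZVP, 17.1 kcal/mol. Its class, 65 steps computed alike, has a median of -5.2 kcal/mol for that change, with eight of ten from -6.0 kcal/mol to -4.3 kcal/mol: this step lies inside that span. In eight of ten or more of these steps the class's median, added to the barrier at B3LYP-D3(BJ)/def2-SVP, gave the barrier at B3LYP-D3(BJ)/def2-TZVP to within 0.9 kcal/mol: on a next step of the class computed alike allow for that much. For this step the sum is 17.8 kcal/mol and the barrier at B3LYP-D3(BJ)/def2-TZVP 17.1 kcal/mol: 0.7 kcal/mol apart, within the allowance; with nothing added the two barriers lie 5.9 kcal/mol apart; this step is one of the 65 steps counted.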